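How high is the climb from left to right in `C[C:6]1(C)[O:8][CH:3]=[C:2]1C=O>>C[C:6](C)=[C:2](C=O)[CH:3]=[O:8]`?

As drawn, from left to right, this step is a four-electron ring opening of a 2H-oxete.

Take the left side as drawn. The ring has four atoms: O8, C3, C2 and C6. C6 carries two methyl groups, C3 carries one hydrogen, and C2 carries a formyl group and is double-bonded to C3. Each of those groups sits on a reacting atom, and each stays where it is on the right side.

On the right side there is no ring. One bond breaks, O8-C6, and nothing forms between atoms that were apart. The remaining changes happen among bonds that stay in place: C3-C2 drops to a single bond, O8-C3 rises to a double bond, and C2-C6 rises to a double bond. C3 and O8 have become a second formyl group on C2, and the two methyl groups now stand on a carbon joined to C2 by a double bond.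

That leaves several open questions. How far has O8-C6 stretched at the top of the climb? How much of that bond is gone by then? Have the three neighbouring ring bonds moved along with it? As O8 parts from C6, where does the charge go? And which end of the path lies nearer the transition state?

Start with the bond that must go. The optimised structures have O8-C6 measuring 1.52 Å at the reactant end of the path and O8-C6 measuring 2.13 Å at the transition state.

Charges are IAO charges and bond orders are Wiberg bond orders in the IAO basis, at B3LYP-D3(BJ)/def2-SVP.

In the calculation, O8-C6 has made 62% of its change in bond order at the transition state, with a bond order of 0.36 for O8-C6. The neighbouring ring bonds show a bond order of 1.49 for O8-C3, a bond order of 1.10 for C2-C6 and a bond order of 1.36 for C3-C2.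

Now the two atoms that part company. The oxygen goes from -0.35 e on O8 at the reactant end of the path to -0.45 e on O8 at the transition state. Its old partner goes from 0.26 e on C6 at the reactant end of the path to 0.32 e on C6 at the transition state.

On the position of the saddle point, this is a late transition state, and the path has a single stage.

That brings us to the cost. For the energies, the level is ωB97M-V/def2-TZVP//B3LYP-D3(BJ)/def2-SVP in the gas phase and the energies are given in free energy (low modes after Grimme, 1 atm), unless something else is named; a barrier is counted from the reactant at its lowest located minimum. The computed step has to clear a barrier of 20.9 kcal/mol in free energy (low modes after Grimme, 1 atm) above the reactant at its lowest located minimum at ωB97M-V/def2-TZVP//B3LYP-D3(BJ)/def2-SVP in the gas phase. It ends on a reaction energy in free energy (low modes after Grimme, 1 atm) between the separate, relaxed molecules of the two sides at ωB97M-V/def2-TZVP//B3LYP-D3(BJ)/def2-SVP in the gas phase that comes to -16.3 kcal/mol.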